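Look at the two drawings with me. The reactant is `C[N:8](N)[C:7](C)(C)[C:5](=O)[OH:9]` and the product is `C[N:8](N)[C:5](=O)[C:7](C)(C)[OH:9]`. In the reactant, C7 is the carbon with two methyl groups; it holds the nitrogen N8 on one side and the acid carbon C5 on the other, and C5 holds the oxygen O9 of the acid. In the product the two substituents have changed places. N8 now sits on C5, and O9 sits on C7. Which bonds does that take? N8-C5 forms and C7-O9 forms, while C5-O9 breaks and C7-N8 breaks. The bond between C5 and C7 is drawn the same on both sides, so the four reacting atoms close a ring of four at the transition state.

You have no program at hand, so you turn to relatives of this reaction. What makes them relatives?

What makes these reactions one class: N8-C5 and C7-O9 form, and C5-O9 and C7-N8 break; one reactant molecule; the RGD1 data set, computed anew at B3LYP-D3(BJ)/def2-SVP. Nothing else is shared by rule. The numbers of the class are counted over the 52 reactions of this class from the RGD1 data set that we have computed anew, each with a path of our own that joins its two ends.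

Start with geometry. How stretched are the breaking bonds in the class? Its saddle points show a median C5-O9 length of 2.32 Å at the transition states of the class and a 10th-percentile C7-N8 length of 1.59 Å. Now apply the card to our case, bond by bond. For the new bond to nitrogen, the class card's estimate of 1.69 Å for N8-C5 at the transition state, made without this reaction, came out 0.23 Å too long. For the new bond to oxygen, the class card's estimate of 2.27 Å for C7-O9 at the transition state, made without this reaction, came out 0.06 Å too long. What about the two breaking bonds? For the acid's own bond, the class card's estimate of 2.32 Å for C5-O9 at the transition state, made without this reaction, came out 0.77 Å too long. For the bond from C7 to nitrogen, the class card's estimate of 1.68 Å for C7-N8 at the transition state, made without this reaction, came out 0.78 Å too short.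

So what does this saddle point itself look like? The optimised structure has N8-C5 at 1.46 Å and C7-O9 at 2.21 Å and C5-O9 at 1.55 Å and C7-N8 at 2.46 Å at the transition state. Set the two bonds of O9 side by side: C7-O9 at the transition state, 2.21 Å, is longer than C5-O9, 1.55 Å.

How far has one bond come against another? One note on the yardstick: the bond orders are of Wiberg's kind, in the IAO basis, at B3LYP-D3(BJ)/def2-SVP. On that yardstick, at the transition state, N8-C5 is further along than C5-O9, and at the transition state, C7-N8 is further along than C7-O9. Where on the path does the summit lie? In the calculation, the saddle point is central.

Now you may ask about energy. The convention comes once: barriers are counted from the minimum at the reactant end of the path; unless something else is named they are given in electronic energy, in the gas phase, at ωB97M-V/def2-TZVP//B3LYP-D3(BJ)/def2-SVP.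

What is the anchor? The class has a median barrier of the class of 80.5 kcal/mol in electronic energy above the minimum at the reactant end of the path. Toward its upper end stands a 90th-percentile barrier of the class of 88.6 kcal/mol. How good is such a card when tested on its own reactions? That test yields a mean absolute error of 4.8 kcal/mol for the card's own estimate of the barrier in electronic energy (the median of the other members), each member left out in turn. And for our rearrangement, the class card's estimate of 80.6 kcal/mol for the barrier in electronic energy above the minimum at the reactant end of the path at ωB97M-V/def2-TZVP//B3LYP-D3(BJ)/def2-SVP in the gas phase, made without this reaction, came out 4.1 kcal/mol too high.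

What does the path between the two minima cost and return? Between its ends the calculation finds a reaction energy of 4.1 kcal/mol in electronic energy between the minima at the two ends of the path at ωB97M-V/def2-TZVP//B3LYP-D3(BJ)/def2-SVP in the gas phase. The climb to the ring of four comes out as a barrier of 76.5 kcal/mol in electronic energy above the minimum at the reactant end of the path at ωB97M-V/def2-TZVP//B3LYP-D3(BJ)/def2-SVP in the gas phase.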